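I write down `C[C:12](N)=[O:7]` and `C=[CH:11][NH:8]N`, the two starting molecules of the first reaction. Beside them I write `O=[C:3](OC[C:2](O)=[O:5])[OH:9]`, the one starting molecule of the second reaction. Structures come before anything else. I go molecule by molecule.

I take the amide. It is acetamide. C12 is its carbonyl carbon. C12 carries a methyl group, an amino group and a double bond to O7. O7 has one neighbour, and it is C12.

Next the partner, `C=[CH:11][NH:8]N`. It is a hydrazine with a vinyl group on one nitrogen. C11 is the inner vinyl carbon. C11 has a double bond to a terminal methylene carbon, one hydrogen, and a single bond to N8. N8 carries one hydrogen and the other nitrogen, which is an amino end.

Now the product, `C=[CH:11][O:7][C@@:12](C)(N)[NH:8]N`. I look for what has moved. C11 still has its double bond to the methylene carbon. Its single bond now goes to O7. The vinyl group has left nitrogen and is on oxygen. C12 now has four single bonds: to the methyl group, to the amino group, to O7 and to N8. N8 keeps its hydrogen and its amino end. I commit to the list. C12-N8 forms. O7-C11 forms. N8-C11 breaks. C12-O7 drops to a single bond. Two bonds form and one breaks. Every hydrogen stays on its atom. What is new at the end? A vinyl ether link, and a carbon that bears two nitrogen groups, an oxygen and a methyl group, drawn with a fixed configuration. Gone are the carbonyl group and the link between the vinyl group and nitrogen. The changing bonds run through C12, O7, C11 and N8 in a loop. At the saddle point the reacting atoms form a ring of four atoms.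

I turn to the second reaction and its chain. C3 carries a double-bonded oxygen, the hydroxyl group O9 and an ester oxygen. That ester oxygen leads to a methylene group. The methylene group leads to C2. C2 is a carboxylic acid carbon, with a hydroxyl group of its own and a double bond to O5. Two acid ends, one chain.

Its product is `O=[C:3]1OC[C:2](O)([OH:9])[O:5]1`. The product holds a ring of five atoms. The members are C3, the ester oxygen, the methylene carbon, C2 and O5. C3 keeps its double-bonded oxygen, outside the ring. The hydroxyl group O9 is now on C2, next to the hydroxyl group that C2 had from the start. O9 keeps its hydrogen. I commit to the list here too. C2-O9 forms. C3-O5 forms. C3-O9 breaks. C2-O5 drops to a single bond. Again two bonds form and one breaks. New at the end are a cyclic carbonate and a carbon with two hydroxyl groups. Gone are both acid ends. The changing bonds run through C2, O5, C3 and O9. At the saddle point the reacting atoms form a ring of four atoms.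

Now I lay the drawings side by side. Where are they alike? In each, a carbonyl carbon takes up a group through a new single bond. In each, the double bond of that carbonyl group becomes single. In each, the carbonyl oxygen binds to the very carbon that the group has left. It is a swap around four atoms both times. Where do they part? The atom that moves is a nitrogen in one drawing and a hydroxyl oxygen in the other. The carbon that gives it up is a vinyl carbon in one and a carbonyl carbon in the other. One product is an open chain, the other a ring. One drawing has three nitrogens, the other has none. There is a good deal that differs.

I count what goes in, and I check the hydrogens: two molecules go into the first reaction, one into the second reaction; in neither is a hydrogen among the atoms whose bonds form or break.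

All barriers here stand at ωB97M-V/def2-TZVP on geometries from B3LYP-D3(BJ)/def2-SVP in the gas phase; the first reaction's barriers are counted from the separated molecules, the second's from the minimum at the reactant end of the path. Zero-point and thermal terms come from a frequency calculation at B3LYP-D3(BJ)/def2-SVP, at 298.15 K. For the first reaction, in kcal/mol: 56.5 in electronic energy, 58.2 with zero-point energy, 56.7 as an enthalpy, 72.5 as a free energy (harmonic, 1 atm), 70.3 as a free energy (low modes after Grimme, 1 M). The barrier of the second reaction, kind by kind, in kcal/mol: 62.4 (electronic energy), 61.3 (with zero-point energy), 60.5 (enthalpy), 63.0 (free energy, harmonic, 1 atm), 62.5 (free energy, low modes after Grimme, 1 M).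

The amide and the hydrazine are two molecules that are one structure at the saddle point; the chain is one molecule throughout. At 298.15 K a move of the standard state from 1 atm to 1 M takes 1.9 kcal/mol (RT ln 24.46) off a free-energy barrier where two molecules become one saddle point, as in the first reaction; where one species goes in, as in the second reaction, it changes nothing. Apart from the standard state, the last step moves the first reaction's barrier by -0.3 and the second's by -0.5 kcal/mol: the low modes' treatment after Grimme.

With the pair of molecules set beside the single chain, the second reaction's barrier is the higher by 5.9 kcal/mol in electronic energy and the lower by 7.8 kcal/mol in free energy (low modes after Grimme, 1 M): the two have changed places. One drawing joins an amide to a hydrazine; the other closes a chain on itself. Counted as the first reaction's barrier less the second's, the gap goes from -5.9 kcal/mol in electronic energy to +7.8 kcal/mol in free energy (low modes after Grimme, 1 M); of this change by +13.7 kcal/mol, zero-point energy gives +2.8, the step to enthalpy -0.7, the step to free energy +13.3 and the last step -1.7 kcal/mol. Of the four steps the step to free energy moves the gap most; the step to free energy and the last step pull against each other. For the meeting pair and the ring-closing chain, from enthalpy to free energy (harmonic, 1 atm) the first reaction's barrier shifts by +15.8 and the second reaction's by +2.5 kcal/mol; 13.3 kcal/mol lies between the two steps, and the higher one is the first reaction's.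

C12-N8 forms and O7-C11 forms between two molecules that are one structure at the saddle point. The first reaction: translation +10.8, rotation +5.9, vibrations -0.9 kcal/mol: together the step of +15.8 kcal/mol from enthalpy to free energy (harmonic, 1 atm). The chain is one molecule and is still one structure at its saddle point, where C2-O9 forms and C3-O5 forms. The second reaction: translation 0.0, rotation +0.2, vibrations +2.3 kcal/mol: together the step of +2.5 kcal/mol from enthalpy to free energy (harmonic, 1 atm). Side by side, of the two steps from enthalpy to free energy, the motion of whole molecules (translation and rotation) gives +16.7 in the first reaction and +0.2 kcal/mol in the second reaction: in the first reaction the vibrations give back a part of what the lost motion costs. In my pair, the amide with the hydrazine next to the lone chain, the step from enthalpy to free energy is the higher for the reaction from two molecules, as in 100 of 100 pairs of this kind. Where two molecules must meet, the saddle point has less freedom of motion than the separate molecules; the entropy lost, times the temperature, adds to the free-energy barrier. Across both drawings, the largest single step in size is the same in both reactions, the step from enthalpy to free energy (harmonic, 1 atm): +15.8 kcal/mol in the first, +2.5 kcal/mol in the second.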